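Let us put the step on the board, `CS(=O)(=O)[N:3]=[N+:7]=[N-:8].C[C:1]#[C:6]C=O>>CS(=O)(=O)[n:3]1[n:7][n:8][c:6](C=O)[c:1]1C`, and start with what has to be made: the new bonds N3-C1 and N8-C6. As drawn, from left to right, this step is a 1,3-dipolar cycloaddition of an azide to an alkyne. Partner A is `CS(=O)(=O)[N:3]=[N+:7]=[N-:8]`, which bears N3, N7 and N8, and partner B is `C[C:1]#[C:6]C=O`, which bears C1 and C6.

No bond is drawn as breaking. Still, the old framework has to give way: C1-C6 is a triple bond on the left and a ring bond on the right, and N3-N7 and N7-N8 run along the azide chain on the left and stand inside the ring on the right. Reading around the product, we count five atoms in that ring.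

Now the neighbours. N3 carries the methanesulfonyl group, C1 a methyl group and C6 a formyl group, while N8 is bonded only to N7 on the left.

That leaves us with our questions. How long are the two new contacts at the saddle point, and how far has each come? Which partner hands charge to which? What does it cost to bend each one into shape? How high is the climb, and where does the step end?

Take the contacts. The optimised structure has 2.31 Å for N3-C1 and 2.10 Å for N8-C6 at the transition state. For scale, the path ends with an N3-C1 distance of 1.36 Å at the product end of the path and an N8-C6 distance of 1.37 Å.

To speak of how far a bond has come, we need a yardstick: the bond orders are of Wiberg's kind, in the IAO basis and the charges are IAO charges, at B3LYP-D3(BJ)/def2-SVP. On that yardstick the saddle point has an N3-C1 bond order of 0.21 at the transition state and an N8-C6 bond order of 0.32. On average the two forming bonds stand at 21% of their change in bond order, and this is an early transition state. The old framework at that point shows a C1-C6 bond order of 2.39 at the transition state, an N3-N7 bond order of 1.40 and an N7-N8 bond order of 2.15.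

Do the bonds change in a single sweep, or is there a pause along the way? Along the path the bonds change in one stage.

Now the electrons. Which way does charge run between the partners? Partner B has given up 0.09 e of charge at the transition state, and partner A has taken up 0.09 e of charge at the transition state. We write the frontier orbitals beside that: the gap from the HOMO of partner A to the LUMO of partner B at B3LYP-D3(BJ)/def2-SVP, 6.4 eV, is larger than the gap from the HOMO of partner B to the LUMO of partner A at B3LYP-D3(BJ)/def2-SVP, 5.3 eV.

Energies come next, with one convention for all of us: unless something else is named, barriers are counted from the complex of the two partners and given in free energy (low modes after Grimme, 1 atm), in the gas phase, at ωB97M-V/def2-TZVP//B3LYP-D3(BJ)/def2-SVP. What does the bending cost? In the calculation, the electronic distortion energy of partner B at B3LYP-D3(BJ)/def2-SVP in the gas phase, 8.9 kcal/mol, is smaller than that of partner A, 21.6 kcal/mol. The two bent partners then meet with an electronic interaction energy of -17.9 kcal/mol between the two distorted partners at the transition state at B3LYP-D3(BJ)/def2-SVP in the gas phase.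

How high is the climb? We arrive at a barrier of 26.0 kcal/mol at ωB97M-V/def2-TZVP//B3LYP-D3(BJ)/def2-SVP in the gas phase, in free energy (low modes after Grimme, 1 atm), above the complex of the two partners. And where does the step end? The path closes with a reaction energy of -57.6 kcal/mol at ωB97M-V/def2-TZVP//B3LYP-D3(BJ)/def2-SVP in the gas phase, in free energy (low modes after Grimme, 1 atm), between the minima at the two ends of the path.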